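As drawn, the reaction `Br[C:4]([CH:1]=[CH2:8])=[CH2:5].FC(F)[CH:2]=[O:9]>>FC(F)[C@@H:2]1[CH2:8][CH:1]=[C:4](Br)[CH2:5][O:9]1` carries a bromine on C4 and a difluoromethyl group on C2. The diene `[CH2:8]=[CH:1][C:4](=[CH2:5])Br` meets the aldehyde `[O:9]=[CH:2]C(F)F`, and two bonds form: C8-C2 and C5-O9. In the drawn product, C1-C4 rises to a double bond, while C8-C1, C4-C5 and C2-O9 each drop to a single bond. That product, `FC(F)[C@@H]1CC=C(Br)CO1`, holds a six-membered ring of five carbons and one oxygen.

The second member starts from `[CH2:8]=[CH:1][C:4](=[CH2:5])S(=O)(=O)c1ccccc1`, with the same aldehyde, and gives `O=S(=O)([C:4]1=[CH:1][CH2:8][C@@H:2](C(F)F)[O:9][CH2:5]1)c1ccccc1`. The phenylsulfonyl group takes the place of the bromine on C4, and nothing else differs. C4 forms neither of the two new bonds, but it stands next to C5, which does. C1 lies between C4 and C8.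

The forecaster reasoned that the phenylsulfonyl group would draw density strongly out of the diene and would weaken C8 as a nucleophile. It reasoned that C5 would lose density too, and that the oxygen would have to close on an electron-poor terminus next to a carbon carrying a polar group. The forecaster expected the bromo group to deactivate the diene far less, because it should withdraw only through the bonds and give density back from its lone pairs. The bromo member was therefore expected to have the lower barrier. The forecaster reasoned that C8 would be somewhat remote from the group, which should keep the gap in check.

Unless the sentence names something else, read every energy as electronic energy at ωB97M-V/def2-TZVP on geometries from B3LYP-D3(BJ)/def2-SVP in the gas phase and every barrier as measured from the separated molecules. The blind forecast that the bromo member would have the lower barrier does not hold: the barrier in electronic energy above the separated molecules at ωB97M-V/def2-TZVP//B3LYP-D3(BJ)/def2-SVP in the gas phase for the bromo member, 20.8 kcal/mol, is higher than that for the phenylsulfonyl member, 15.2 kcal/mol. On the size of the gap between the members, the blind forecast of 2.5 kcal/mol for the gap by which the bromo member would lie below the other, both barriers taken in electronic energy above the separated molecules at ωB97M-V/def2-TZVP//B3LYP-D3(BJ)/def2-SVP in the gas phase, came out 8.1 kcal/mol too large. The barrier in electronic energy above the separated molecules at ωB97M-V/def2-TZVP//B3LYP-D3(BJ)/def2-SVP in the gas phase of the phenylsulfonyl member lies 5.6 kcal/mol below that of the bromo member.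

The saddle point of each member is endo, with the reacting atoms in a ring of six. How far has each new bond come in the two saddle points? C5-O9 is the bond beside the changed group, and C8-C2 stands at the other end of the diene. By bond order is meant the Wiberg bond order in the IAO basis, at B3LYP-D3(BJ)/def2-SVP. For these two bonds, the two members are about the same in the mean share of their change in bond order that the two forming bonds have made, the share of its change in bond order that C8-C2 has made, the share of its change in bond order that C5-O9 has made and the synchronicity, all at the transition state. As to the position on the path, the transition state is early in both members.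

Where the step ends, the reaction energy in electronic energy between the separate, relaxed molecules of the two sides at ωB97M-V/def2-TZVP//B3LYP-D3(BJ)/def2-SVP in the gas phase for the bromo member, -34.6 kcal/mol, is higher than that for the phenylsulfonyl member, -36.2 kcal/mol. For the level of the geometries themselves, the barrier in electronic energy above the separated molecules at B3LYP-D3(BJ)/def2-SVP in the gas phase for the phenylsulfonyl member, 8.2 kcal/mol, is lower than that for the bromo member, 14.8 kcal/mol.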